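`CC(=O)O[C:6]1=[CH:3][CH2:1]S[CH2:8]1>>CC(=O)O[c:6]1[cH:3][cH:1]s[cH:8]1.[H][H]`

`CC[C:6]1=[CH:3][CH2:1]S[CH2:8]1>>CC[c:6]1[cH:3][cH:1]s[cH:8]1.[H][H]`

Taken from left to right as drawn, the one reaction is a loss of dihydrogen from a five-membered ring (a 1,4-elimination across the ring) and so is the other.

The acetoxy member and the ethyl member share the same ring on the left-hand side: five atoms, with the sulfur between C1 and C8 and a double bond between C3 and C6. On the right-hand side of each stand two molecules: the ring, now with two double bonds, and dihydrogen. The bond changes are the same for both members. The H1-C1 and C8-H8 bonds break, and a new H1-H8 bond forms. Within the ring, C3-C6 drops to a single bond, and C1-C3 and C6-C8 each rise to a double bond. The one group that differs stands on C6 on both sides: acetoxy, bound through its oxygen, in the one member, and ethyl, bound through a carbon, in the other. C6 is itself an atom whose ring bonds change, and it is next to C8, which gives up H8. C3 stands between C6 and C1, which gives up H1.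

The same structures, those optimised in the gas phase, are used in both media; which member has the lower, that is the more negative, reaction energy is said only for differences above 1.0 kcal/mol; both reaction energies are defined alike: the difference between the separate, relaxed molecules of the two sides, with the left-hand side subtracted; the reaction energies compared are electronic ones, from the single level B3LYP-D3(BJ)/def2-SVP.

The reaction energies in the gas phase are 18.0 kcal/mol (the acetoxy member) and 16.4 kcal/mol (the ethyl member), so that the ethyl member lies 1.6 kcal/mol lower.

In a conductor-like polarizable continuum model of acetonitrile the reaction energy of the acetoxy member is 18.3 kcal/mol and that of the ethyl member 16.8 kcal/mol; the ethyl member's reaction energy is the lower of the two, by 1.5 kcal/mol.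

Run the ethyl member's reaction forwards and the acetoxy member's backwards, on paper: the energy of that exchange is the ethyl member's reaction energy less the acetoxy member's.

The acetoxy member's reaction energy shifts by +0.3 kcal/mol between the gas phase and the conductor-like model of acetonitrile; the ethyl member's shifts by +0.4 kcal/mol; the difference was -1.6 kcal/mol and becomes -1.5 kcal/mol: a change of 0.1 kcal/mol.

The count for this class covers 213 pairs built from 178 reactions: 0.1 kcal/mol is the median size of a difference's change, 1.1 kcal/mol that of a reaction energy's shift; in eight pairs out of ten the change is 0.3 kcal/mol or less; 88 pairs can be ranked in the gas phase, and in the conductor-like model of acetonitrile the ranking is unchanged in 82, reversed in none and lost, as too close, in 6; that count includes this pair.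

For one more pair from the class, the difference in the conductor-like model of acetonitrile can be put equal to the one in the gas phase, a rule that is off by 0.3 kcal/mol or less eight times out of ten; in 82 of the 88 ranked pairs the lower member stays the same; one reaction energy alone shifts by 1.1 kcal/mol in the median, at least double the 0.1 kcal/mol of a difference; the counts compare one setting with the other and give no verdict on the continuum model.

This pair: a change of 0.1 kcal/mol in the difference, within the 0.3 kcal/mol that covers eight pairs in ten; and the ethyl member keeps the lower reaction energy from the gas phase to the conductor-like model of acetonitrile.

How often such an estimate holds was counted on some computed cases of the class; for further cases it may hold less often.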